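`O=[C:8](O)[NH2:6].CN[CH:3]=[CH2:2]`

The forecaster thought first of a four-membered ring at the transition state, made of C2, C3, C8 and N6. The forecaster reasoned that such a small ring should be an unfavourable arrangement for a thermal step in which only four electrons shift.

What anyone can read off the drawings is this. The reactants are `O=[C:8](O)[NH2:6]` and `CN[CH:3]=[CH2:2]`, and the product is the single molecule `CN[CH:3]([C:8](=O)O)[CH2:2][NH2:6]`. In the reactants the amino nitrogen N6 sits on the carboxyl carbon C8. In the product N6 sits on the end carbon C2, and C8 sits on C3, the carbon that bears the methylamino group. So C3-C8 forms, C2-N6 forms and C8-N6 breaks. C3-C2 drops to a single bond.

The forecaster argued that the substituents would make things harder. It reasoned that C2 should be the electron-rich end of the double bond, while N6 was thought to be electron-rich as well. In the forecaster's view C8 would be a poor partner for a new bond to C3. The forecaster concluded that the polarities of the two reactants would be mismatched, so that no pairing of nucleophile and electrophile could ease the step. On the barrier it therefore expected a value typical of a neutral exchange of sigma bonds. The forecaster judged that the product should be only somewhat more stable than the reactants, so it expected a central transition state. For the same reason the forecaster pictured C8-N6 as clearly stretched, and it expected C3-C8 to stand at an intermediate distance.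

Now the geometry that the calculation gives. The saddle point shows lengths of 1.91 Å for C3-C8 and 2.01 Å for C2-N6 and 1.52 Å for C8-N6 at the transition state. For what lies behind these distances a convention is needed: the bond orders are of Wiberg's kind, in the IAO basis and the charges are IAO charges, at B3LYP-D3(BJ)/def2-SVP on the data set's geometries. The calculation gives a C3-C8 bond order of 0.46 at the transition state and a C2-N6 bond order of 0.43. The bond that has to go keeps a C8-N6 bond order of 0.84, and the former double bond shows a C3-C2 bond order of 1.28. On how far each has come: C3-C8 has made 50% of its change in bond order, and C8-N6 has made 29% of its change in bond order. For the group of three the calculation says that on average the three forming and breaking bonds stand at 40% of their change in bond order.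

Next the energies, and a word on how they are quoted: energies are given in electronic energy at B3LYP-D3/TZVP in the gas phase, unless something else is named, and a barrier is counted from the separate reactants, each as the data set optimised it on its own. The energies are the RGD1 data set's own, at B3LYP-D3/TZVP; the set assigned the saddle point to this reaction with a trained classifier and reports no path followed from it at a DFT level; bond orders and charges are ours, at B3LYP-D3(BJ)/def2-SVP on the data set's geometries. For the forward step the calculation gives a barrier of 54.1 kcal/mol in electronic energy at B3LYP-D3/TZVP in the gas phase (above the separate reactants, each as the data set optimised it on its own). Between the two sides it gives a reaction energy of -9.4 kcal/mol in electronic energy at B3LYP-D3/TZVP in the gas phase (between the molecules of the two sides, each as the data set optimised it on its own). For the way back it gives a reverse barrier of 63.5 kcal/mol in electronic energy at B3LYP-D3/TZVP in the gas phase (above the product as the data set optimised it on its own).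

That leaves the guesses, one at a time. On the height: the blind forecast of 55.0 kcal/mol for the barrier in electronic energy at B3LYP-D3/TZVP in the gas phase (above the separate reactants, each as the data set optimised it on its own) came out 0.9 kcal/mol too high, which counts as a hit. On the look of the saddle point: the blind forecast that the transition state would be central holds: this is a central transition state. On the new carbon-carbon bond: the blind forecast of 2.20 Å for C3-C8 at the transition state came out 0.29 Å too long. On the bond between carboxyl carbon and nitrogen: the forecast of 1.95 Å for C8-N6 came out 0.43 Å too long. A second calculation, at the more reliable ωB97M-V/def2-TZVP//B3LYP-D3(BJ)/def2-SVP and with each molecule at its lowest located minimum, gives this step a forward barrier of 63.2 kcal/mol.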